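Let us put the reaction on the board and read it as drawn: `C[C-:8](C)[N+:2]#[C:4]C1CC1.N#CC[N:1]=[CH2:5]>>C[C:8]1(C)[N:2]=[C:4](C2CC2)[CH2:5][N:1]1CC#N`. On the left stands `C[C-:8](C)[N+:2]#[C:4]C1CC1`. C8 carries two methyl groups and the formal negative charge, N2 carries the formal positive charge, and N2 is triply bonded to C4, which bears a cyclopropyl group. Its partner is `N#CC[N:1]=[CH2:5]`, where N1 holds the cyanomethyl group and is doubly bonded to the methylene end, C5. Two new bonds are drawn, C4-C5 and C8-N1, and C5-N1 drops to a single bond while N2-C4 drops to a double bond. The product, `CC1(C)N=C(C2CC2)CN1CC#N`, has a five-membered ring.

Now we make our one change. We take the cyclopropyl group off C4 and put hydrogen in its place, which gives `[CH:4]#[N+:2][C-:8](C)C` and, with the same partner, `C[C:8]1(C)[N:2]=[CH:4][CH2:5][N:1]1CC#N`. The varied group therefore sits directly on an atom that gains a bond, and C8 and N1 stay two bonds or more away from it.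

What does this do to the barrier? What happens at the transition state, at the bond that C4 makes and at the bond on the far side of the ring? And where does each reaction end?

Let us fix the convention: here the level is ωB97M-V/def2-TZVP//B3LYP-D3(BJ)/def2-SVP in the gas phase, energies are told in electronic energy and a barrier is measured from the separated molecules, save where something else is named. For the barrier itself, from the hydrogen member to the cyclopropyl member the barrier in electronic energy above the separated molecules at ωB97M-V/def2-TZVP//B3LYP-D3(BJ)/def2-SVP in the gas phase goes down by 1.8 kcal/mol, from -0.8 kcal/mol to -2.6 kcal/mol.

Next we look at the two transition states, and bond orders are Wiberg bond orders in the IAO basis, at B3LYP-D3(BJ)/def2-SVP. Where on the path do they stand? In the calculation, the transition state is early in both members.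

The changed group stands on C4. The bond to ask about is C4-C5, and then C8-N1. How far has each of them come in the two members, and how evenly do they change? Side by side, the two members are about the same in the mean share of their change in bond order that the two forming bonds have made, the share of its change in bond order that C4-C5 has made, the share of its change in bond order that C8-N1 has made and the synchronicity, all at the transition state.

Which of the two new bonds has come further in the cyclopropyl member? The optimised structure answers for that member alone: at the transition state of the cyclopropyl member, C8-N1 is less advanced than C4-C5.

Where does the step end? For the finished rings, the reaction energy in electronic energy between the separate, relaxed molecules of the two sides at ωB97M-V/def2-TZVP//B3LYP-D3(BJ)/def2-SVP in the gas phase for the cyclopropyl member, -70.6 kcal/mol, is lower than that for the hydrogen member, -69.3 kcal/mol.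

We close on the barrier once more, where the barrier in electronic energy above the separated molecules at B3LYP-D3(BJ)/def2-SVP in the gas phase for the cyclopropyl member, -6.9 kcal/mol, is lower than that for the hydrogen member, -4.3 kcal/mol.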